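What has to be made and broken in `C[O:9][CH2:4][C@@H:7](C)C#N>>C[O+:9]=[CH-:4].C[CH2:7]C#N`, and what barrier does this step have?

In this step C7-H4 forms, C4-H4 breaks and C4-C7 breaks, and O9-C4 rises to a double bond. Its class: steps of two public data sets, computed anew, in which bonds between the same elements form, break and change their order in the same pattern.

Start with the reactant, `C[O:9][CH2:4][C@@H:7](C)C#N`, a single molecule that carries no formal charge. O9 is bonded to two carbons as drawn: a methyl group on one side and C4 on the other, so C4 bears a methoxy group. C4 is a methylene carbon. It bears O9, C7 and two hydrogens, and H4 is one of those two. C7 is the stereocentre of the molecule, drawn with a defined configuration. It bears C4, a methyl group, a cyano group and one hydrogen of its own. The cyano group stands on C7 through its carbon, and its carbon and nitrogen are joined by a triple bond. Neither the cyano group nor the two methyl groups carries a labelled bond that changes.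

The product side holds two molecules. The first, `[CH-:4]=[O+:9]C`, has the new double bond between O9 and C4, a formal positive charge on O9 and a formal negative charge on C4, which keeps one hydrogen. The second, `C[CH2:7]C#N`, has the new C7-H4 bond: C7 now bears two hydrogens, its methyl group and its cyano group, and it is no longer a stereocentre.

At the saddle point C4, C7 and H4, three of the four named atoms, form a ring, and the O9-C4 bond lies outside it.

On geometries from B3LYP-D3(BJ)/def2-SVP throughout: electronic energies in the gas phase, with barriers from the minimum at the reactant end of the path.

Between M06-2X/def2-TZVP and ωB97M-V/def2-TZVP this step's barrier moves by -0.3 kcal/mol: from 86.4 kcal/mol to 86.1 kcal/mol.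

Over 223 steps of the class, computed alike, that change has a median of -0.8 kcal/mol; its middle eight tenths run from -2.2 kcal/mol to -0.2 kcal/mol: this step lies inside that span.

What to allow for on a next step of this class computed alike: 1.4 kcal/mol around the barrier at M06-2X/def2-TZVP with the class's median added, as in eight of ten or more of these steps.

On this step itself 86.4 kcal/mol with the median added gives 85.6 kcal/mol, 0.5 kcal/mol from the 86.1 kcal/mol at ωB97M-V/def2-TZVP: within that allowance; without the median added the miss is 0.3 kcal/mol; this step is itself among the 223 steps counted.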